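In `NC(=O)[C:9](/[CH:3]=[CH:6]\[CH:2]=[CH2:7])=[O:1]>>NC(=O)[C:9]1=[CH:3][CH:6]=[CH:2][CH2:7][O:1]1`, the bond to be made is C7-O1, joining the terminal methylene carbon of the chain to the ketone oxygen. As drawn, from left to right, this step is a 6 pi electrocyclic ring closure. The reactant is an open chain: C9 is a ketone carbon bonded to O1, to the carbonyl carbon of the amide group and to C3, and the run C3, C6, C2, C7 is a diene ending in a methylene group. No bond is broken outright. C9-O1 drops to a single bond, C3-C9 rises to a double bond, C6-C3 drops to a single bond, C2-C6 rises to a double bond, and C7-C2 drops to a single bond. The product is a six-membered ring of O1, C9, C3, C6, C2 and C7, with O1 as its one heteroatom. In it, C7 is a methylene carbon bonded to O1 and C2, and C9, bonded to O1 and C3, bears the amide group. Every barrier here is an electronic energy at B3LYP-D3(BJ)/def2-SVP; the geometries are those optimised in the gas phase, and a solvent model enters by single-point energies on them; a barrier is counted from the reactant at its lowest located minimum. This step has a barrier of 21.1 kcal/mol in a conductor-like polarizable continuum model of acetonitrile and one of 20.6 kcal/mol in the SMD (solvation model based on density) continuum model of acetonitrile; the shift with the change of model is -0.5 kcal/mol. Across the 134 steps counted in this class, the shift of the barrier has -0.7 kcal/mol as its median and -0.9 kcal/mol to -0.5 kcal/mol as the span of eight in ten; this step belongs to those counted and lies at the upper edge of that span. With a further step of the class in view, the class's rule gives that step's barrier in the SMD model of acetonitrile as the one in the conductor-like model of acetonitrile less 0.7 kcal/mol, plus or minus 0.2 kcal/mol, the span's greatest distance from the median; the margin is as wide as the shift scatters in the class and says nothing of a model's accuracy. Carried out on this step, the rule gives 21.1 kcal/mol less 0.7 kcal/mol, that is 20.4 kcal/mol; in the SMD model of acetonitrile the calculation finds 20.6 kcal/mol, so that 0.2 kcal/mol lies between the two, inside the margin; the barrier in the conductor-like model of acetonitrile, left as it is, lies 0.5 kcal/mol from the value computed in the SMD model of acetonitrile.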